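On the alkyne `c1cc([C:4]#[CH:6])ccn1`, C4 carries a pyridine ring, joined through the ring carbon opposite the ring nitrogen, and C6 at the open end carries one hydrogen. Nitrous oxide, `[N-:1]=[N+:9]=[O:7]`, is a chain of three atoms with no substituent at all: N1 at one end with the formal negative charge, N9 in the middle with the formal positive charge, and O7 at the other end. The step as drawn is `[N-:1]=[N+:9]=[O:7].c1cc([C:4]#[CH:6])ccn1>>c1cc(-[c:4]2[n:1][n:9][o:7][cH:6]2)ccn1`. As drawn, from left to right, this step is a 1,3-dipolar cycloaddition of nitrous oxide to an alkyne. Two bonds form, and they join the ends of the chain to the two alkyne carbons: O7 bonds to C6, the carbon with the hydrogen, and N1 bonds to C4, the carbon with the pyridine ring. O7-N9 drops to a single bond. The triple bond C6-C4 becomes a double bond. The drawn product, `c1cc(-c2conn2)ccn1`, has lost both formal charges and holds a new five-membered ring of two carbons, two nitrogens and one oxygen. Electronic energies in the gas phase, barriers from the separated molecules; both levels on geometries from B3LYP-D3(BJ)/def2-SVP. This step's barrier is 24.6 kcal/mol at B3LYP-D3(BJ)/def2-SVP and 28.0 kcal/mol at B3LYP-D3(BJ)/def2-TZVP: it moves by +3.4 kcal/mol. In its class the 119 steps computed alike have a median move of +3.2 kcal/mol; eight of ten moves range from +2.9 kcal/mol to +3.5 kcal/mol: this step lies inside that span. On a next step computed alike the B3LYP-D3(BJ)/def2-SVP barrier and the class's median together estimate the barrier that B3LYP-D3(BJ)/def2-TZVP would give, allowance 0.3 kcal/mol: of the steps counted, eight of ten or more bear that out. By themselves this step's two barriers differ by 3.4 kcal/mol; once the median is added the distance is 0.2 kcal/mol (the sum: 27.8 kcal/mol): within the allowance. This step is itself among the 119 steps counted.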